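Student: Given the step `C[C@:5]1(c2ccc(Cl)cc2)[CH:7]=[CH:1][S:2]1>>C/[C:5](c1ccc(Cl)cc1)=[CH:7]/[CH:1]=[S:2]`, what happens at its reacting atoms, and what can I carry over to a further step of this sort?

Tutor: Begin with the groups. C5 carries a methyl group and a chlorophenyl group, with the chlorine para to C5 across the benzene ring. Next to C5 stands C7, which carries one hydrogen, as C1 does, and S2 carries none.

As drawn, from left to right, this step is a four-electron ring opening of a 2H-thiete.

The reactant is a four-membered ring of three carbons and one sulfur atom. In it, C5 holds four different partners: the methyl group, the chlorophenyl group, C7 and S2. The drawing marks it as a stereocentre. C7 and C1 are joined by the double bond of the ring, and C1 is singly bonded to S2. The product is an open chain, a thioaldehyde with a carbon-carbon double bond next to its thiocarbonyl group. S2-C5 breaks and is gone on the product side. No pair of atoms that stands apart in the reactant is bonded in the product. C7-C5 rises to a double bond. S2-C1 rises to a double bond, and S2 ends up bonded to C1 alone. C1-C7 drops to a single bond. C5 now has three partners and is a stereocentre no longer.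

Each reaction energy is taken between the reactant and the product, each at its lowest located minimum; one set of geometries, optimised at B3LYP-D3(BJ)/def2-SVP, serves both levels; the energies are electronic, in the gas phase.

The reaction energy of this step is -8.0 kcal/mol at M06-2X/def2-TZVP, -6.3 kcal/mol at ωB97M-V/def2-TZVP; that is a shift of +1.7 kcal/mol.

For this class (106 counted steps), the shift has a median of +1.4 kcal/mol, eight of ten from +0.6 kcal/mol to +2.1 kcal/mol; this step is among those counted and lies inside that span.

Given a further step of the class, the estimate of the reaction energy at ωB97M-V/def2-TZVP is the value at M06-2X/def2-TZVP plus 1.4 kcal/mol, usually to within 0.8 kcal/mol, as far as that span reaches from the median; that margin is on the change of level alone; a margin of more than half the median (0.8 kcal/mol on 1.4 kcal/mol) leaves the sign of the shift settled in eight cases of ten and its size open between +0.6 kcal/mol and +2.1 kcal/mol: what carries over is which way, not how far.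

On this step: -8.0 kcal/mol plus 1.4 kcal/mol gives -6.6 kcal/mol; the calculation at ωB97M-V/def2-TZVP has -6.3 kcal/mol, 0.3 kcal/mol away, inside the margin; the rule aside, 1.7 kcal/mol separates the value at M06-2X/def2-TZVP from the value at ωB97M-V/def2-TZVP.

How often such an estimate holds was counted on some computed cases of the class; for further cases it may hold less often.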